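How high is the barrier of the step `CC(=O)[C:6]#[N+:3][N-:7]C.C1CC1[C:2]#[CH:4]>>CC(=O)[c:6]1[n:3][n:7](C)[c:2](C2CC2)[cH:4]1`, and which number does the word barrier name here? As drawn, an acetyl group sits on C6 and a methyl group sits on N7, the two ends of the chain through N3. C6 and N3 are joined by a triple bond, and so are C2 and C4. A cyclopropyl group sits on C2, while C4 carries a hydrogen. In the product C6-C4 and N7-C2 are new bonds, and they close a ring of five atoms. As drawn, from left to right, this step is a 1,3-dipolar cycloaddition of a nitrile imine to an alkyne.

The forecaster reasoned that the acetyl group on C6 lowered the accepting orbital of the dipole. It reasoned that the cyclopropyl group on C2 raised the donor orbital of the alkyne. The forecaster concluded that this pairing narrowed the frontier gap. The forecaster thought that the linear dipole would bend readily at low distortion cost. The forecaster reasoned that two sigma bonds would replace two pi bonds and that a pyrazole ring would form. The forecaster judged that the acetyl conjugation would stabilize the dipole and would be partly retained in the product.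

For the numbers that follow, here the level is ωB97M-V/def2-TZVP//B3LYP-D3(BJ)/def2-SVP in the gas phase, energies are told in electronic energy and a barrier is measured from the separated molecules, save where something else is named. The bare electronic energy of the saddle point yields a barrier of 6.1 kcal/mol at ωB97M-V/def2-TZVP//B3LYP-D3(BJ)/def2-SVP in the gas phase, in electronic energy, above the separated molecules. For this climb, the blind forecast of 11.0 kcal/mol for the barrier in electronic energy above the separated molecules at ωB97M-V/def2-TZVP//B3LYP-D3(BJ)/def2-SVP in the gas phase lies 4.9 kcal/mol over the calculated value.

Zero-point energy is the vibrational energy that a molecule keeps even at the bottom of its potential. With that term included, the calculation has a barrier of 6.5 kcal/mol at ωB97M-V/def2-TZVP//B3LYP-D3(BJ)/def2-SVP in the gas phase, in electronic energy with zero-point energy, above the separated molecules. Enthalpy brings a barrier of 6.4 kcal/mol at ωB97M-V/def2-TZVP//B3LYP-D3(BJ)/def2-SVP in the gas phase, in enthalpy, above the separated molecules. Free energy is the next kind, and its harmonic form yields a barrier of 17.4 kcal/mol at ωB97M-V/def2-TZVP//B3LYP-D3(BJ)/def2-SVP in the gas phase, in free energy (harmonic, 1 atm), above the separated molecules. The treatment of the low modes comes next, with a barrier of 19.0 kcal/mol at ωB97M-V/def2-TZVP//B3LYP-D3(BJ)/def2-SVP in the gas phase, in free energy (low modes after Grimme, 1 atm), above the separated molecules. The standard state is the remaining choice, and it appears in a barrier of 15.5 kcal/mol at ωB97M-V/def2-TZVP//B3LYP-D3(BJ)/def2-SVP in the gas phase, in free energy (harmonic, 1 M), above the separated molecules. Its partner with the low modes treated is a barrier of 17.1 kcal/mol at ωB97M-V/def2-TZVP//B3LYP-D3(BJ)/def2-SVP in the gas phase, in free energy (low modes after Grimme, 1 M), above the separated molecules.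

All of these count from the separated molecules. The two partners also form a complex at the reactant end of the path, and that minimum is a starting point of its own. Counted from there, the calculation returns a barrier of 10.8 kcal/mol at ωB97M-V/def2-TZVP//B3LYP-D3(BJ)/def2-SVP in the gas phase, in electronic energy, above the complex of the two partners. Its free-energy counterpart is a barrier of 11.0 kcal/mol at ωB97M-V/def2-TZVP//B3LYP-D3(BJ)/def2-SVP in the gas phase, in free energy (low modes after Grimme, 1 atm), above the complex of the two partners.

The path ends with a reaction energy of -111.8 kcal/mol at ωB97M-V/def2-TZVP//B3LYP-D3(BJ)/def2-SVP in the gas phase, in electronic energy, between the minima at the two ends of the path. The two sides show a reaction energy of -116.5 kcal/mol at ωB97M-V/def2-TZVP//B3LYP-D3(BJ)/def2-SVP in the gas phase, in electronic energy, between the separate, relaxed molecules of the two sides. The blind forecast of -68.0 kcal/mol for the reaction energy in electronic energy between the separate, relaxed molecules of the two sides at ωB97M-V/def2-TZVP//B3LYP-D3(BJ)/def2-SVP in the gas phase lies 48.5 kcal/mol over the calculated value.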